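`CC[C:2]#[N+:1][CH2-:5].COC(=O)C[C:3](C)=[CH2:6]`

What does the group on C3 do to the barrier of this ring closure, and which other quantity goes along with it?

Let us begin with the drawing. One member runs like this: `CC[C:2]#[N+:1][CH2-:5].COC(=O)C[C:3](C)=[CH2:6]>>CC[C:2]1=[N:1][CH2:5][C@:3](C)(CC(=O)OC)[CH2:6]1`. The partner common to all four is `[CH2-:5][N+:1]#[C:2]CC`. Its C5 is a methylene end with a formal negative charge, bonded to N1 with its formal positive charge, and its C2 carries an ethyl group. The alkene has a bare methylene end, C6, and its other carbon, C3, carries a methyl group and the group that varies. In every member two bonds form, C2-C6 and C5-C3. The product is a five-membered ring holding one nitrogen, here `CCC1=NC[C@](C)(CC(=O)OC)C1`.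

The group on C3 is where the members part. Two members attach it through a methylene. In the (methoxycarbonyl)methyl member, `[CH2:6]=[C:3](C)CC(=O)OC`, that methylene bears an ester group; in the propyl member, `[CH2:6]=[C:3](C)CCC`, it starts a plain carbon chain. The other two attach it through a carbon that bears oxygen. In the propanoyl member, `[CH2:6]=[C:3](C)C(=O)CC`, this is a carbonyl carbon bonded directly to C3; in the 1,3-dioxolan-2-yl member, `C=C(C)C1OCCO1`, it is a ring carbon with two oxygens.

From these drawings alone, what should happen? The forecaster reasoned that the barrier should fall as the alkene became poorer in electrons. It expected that the propanoyl member would have the lowest barrier, with its carbonyl conjugated to the double bond. The (methoxycarbonyl)methyl member should come second, with the ester still pulling slightly through the methylene. The 1,3-dioxolan-2-yl member should come third, with its branched ring carbon hindering the approach of C5. The propyl member should have the highest barrier, with only slightly donating alkyl carbons on C3.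

Now to the calculation. Throughout, here the level is ωB97M-V/def2-TZVP//B3LYP-D3(BJ)/def2-SVP in the gas phase, energies are told in electronic energy and a barrier is measured from the separated molecules, save where something else is named. The blind forecast that the barriers would rise in the order the propanoyl member, the (methoxycarbonyl)methyl member, the 1,3-dioxolan-2-yl member and the propyl member does not hold: in rising order of the barrier in electronic energy above the separated molecules at ωB97M-V/def2-TZVP//B3LYP-D3(BJ)/def2-SVP in the gas phase: the propanoyl member, 0.8 kcal/mol; the 1,3-dioxolan-2-yl member, 6.0 kcal/mol; the (methoxycarbonyl)methyl member, 7.9 kcal/mol; the propyl member, 9.5 kcal/mol. The series spans a range of 8.7 kcal/mol between the lowest and the highest value of the barrier in electronic energy above the separated molecules at ωB97M-V/def2-TZVP//B3LYP-D3(BJ)/def2-SVP in the gas phase in the series.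

Does the reaction energy go along with the barrier? In rising order of the reaction energy in electronic energy between the separate, relaxed molecules of the two sides at ωB97M-V/def2-TZVP//B3LYP-D3(BJ)/def2-SVP in the gas phase: the (methoxycarbonyl)methyl member, -80.1 kcal/mol, and the 1,3-dioxolan-2-yl member, -79.3 kcal/mol, about the same; the propyl member, -76.9 kcal/mol; the propanoyl member, -75.8 kcal/mol.

Next we look inside the transition state. For that, by bond order is meant the Wiberg bond order in the IAO basis, at B3LYP-D3(BJ)/def2-SVP. The transition state is early in all four members. How far have the new bonds come? The two forming bonds have made 20% of their change in bond order on average at the transition state of the propanoyl member, and the two forming bonds have made 24% of their change in bond order on average at the transition state of the propyl member. For the remaining two, the two forming bonds have made 23% of their change in bond order on average at the transition state of the (methoxycarbonyl)methyl member, and the two forming bonds have made 23% of their change in bond order on average at the transition state of the 1,3-dioxolan-2-yl member.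

How evenly do the two bonds change? In rising order of the synchronicity at the transition state: the propanoyl member, 0.73; the 1,3-dioxolan-2-yl member, 0.92, and the (methoxycarbonyl)methyl member, 0.96, and the propyl member, 0.97, about the same. C2-C6 and C5-C3 are about equally far along at the transition state of the propyl member.

The distances come next, one forming bond at a time. In rising order of the length of C2-C6 at the transition state: the propanoyl member, 2.35 Å; the (methoxycarbonyl)methyl member, 2.41 Å, and the propyl member, 2.41 Å, and the 1,3-dioxolan-2-yl member, 2.42 Å, about the same. The other forming bond gets a look of its own. The optimised structures give a C5-C3 distance of 2.52 Å at the transition state of the propyl member and a C5-C3 distance of 2.54 Å at the transition state of the (methoxycarbonyl)methyl member. The two remaining members have a C5-C3 distance of 2.56 Å at the transition state of the 1,3-dioxolan-2-yl member and a C5-C3 distance of 2.71 Å at the transition state of the propanoyl member. Does this distance go along with the barrier?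

Among the four members, in every pair that differs in both, the lower barrier in electronic energy above the separated molecules at ωB97M-V/def2-TZVP//B3LYP-D3(BJ)/def2-SVP in the gas phase goes with the longer C5-C3 distance at the transition state; in two further pairs the barrier differs though that distance does not.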